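`C/[N:6]=[CH:9]\[C:2](O)=[C:5](/C)N`

Look at the ring of four reacting atoms at the saddle point, C2, C5, N6 and C9, in this reaction: `C/[N:6]=[CH:9]\[C:2](O)=[C:5](/C)N>>C[N:6]1[CH:9]=[C:2](O)[C@:5]1(C)N`. A class here gathers steps in which the same bonds change; in this step a carbon-nitrogen bond forms, a carbon-carbon single bond becomes a double bond, a carbon-carbon double bond becomes a single bond and a carbon-nitrogen double bond becomes a single bond; its fellow members are steps that start from one molecule, from a public data set, recomputed here. The class takes in which changing bonds share an atom and leaves out all else in a structure; in size the members go up to 9 non-hydrogen atoms. What is the reactant? You have a neutral open chain with two double bonds joined through the single bond C2-C9: N6 is double-bonded to C9, and C2 is double-bonded to C5. Which groups sit on these four atoms? N6 carries a methyl group, C9 a hydrogen, C2 a hydroxyl group, and C5 both a methyl group and an amino group. N6 and C5 are the ends of this four-atom stretch. What has to change? The new bond C5-N6 forms between those ends. C2-C5 drops to a single bond, C9-N6 drops to a single bond, and C2-C9 rises to a double bond. And the product? It is a ring of four atoms, closed by C5-N6, with C2-C9 as its one double bond. C5 now bears the methyl group, the amino group, N6 and C2, and is drawn as a stereocentre; N6 now bears three single bonds, to its methyl group, C9 and C5. Measured from the minimum at the reactant end of the path, the two barriers share one level, B3LYP-D3(BJ)/def2-SVP in the gas phase, which also gave geometries and harmonic frequencies; in this class one molecule passes through the saddle point. At absolute zero the vibrations still hold energy, the zero-point energy; its change up to the saddle point corrects the electronic barrier. This step's barrier is 46.4 kcal/mol in electronic energy and 45.0 kcal/mol with zero-point energy: a correction of -1.4 kcal/mol. In the 212 steps counted for this class the median correction is -1.3 kcal/mol, four in five from -2.0 kcal/mol to -0.8 kcal/mol; this step's correction lies inside that range. Taking 1.3 kcal/mol off the electronic barrier of each of these steps gave the one with zero-point energy to within 0.7 kcal/mol in at least four cases in five: the margin to keep. The rule's answer for this step is 45.1 kcal/mol, the calculated barrier 45.0 kcal/mol; they part by 0.1 kcal/mol: inside the margin.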